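Let us put the step on the board as drawn: `[CH3:9][OH:3].Cc1ccc(/[CH:5]=[N:4]/C)cc1>>[CH2:9]=[O:3].Cc1ccc([CH2:5][NH:4]C)cc1`. On the left stands methanol, where C9 carries three hydrogens, H9 among them, and O3 carries H3. Beside it stands the imine, with a double bond between C5 and N4. C5 carries one hydrogen and a benzene ring with a methyl group para to it, and N4 carries a methyl group of its own. On the right the former H9 sits on C5 and the former H3 on N4, with formaldehyde as the other product. As drawn, from left to right, this step is an uncatalysed transfer of two hydrogens from an alcohol to an imine. We can read the changes off the drawing: H9-C9 and O3-H3 break, H9-C5 and H3-N4 form, C9-O3 rises to a double bond and C5-N4 drops to a single bond.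

How hard should that be? The forecaster reasoned that a double transfer with no metal or acid to polarize either partner would be intrinsically difficult. It reasoned that the hydride-like move from a neutral carbon would be the costly part, mistakenly calling that carbon unactivated although the attached oxygen assists hydride loss. The methyl group on N4 should make the nitrogen a little more basic and help the proton half. The ring on C5 was thought to stabilize the imine by conjugation and to make the hydride half somewhat harder. The forecaster reasoned that turning methanol into formaldehyde would cost about what saturating the imine double bond would release. The conjugation with the ring should trim that release, and the step should end uphill.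

Before any figure, we fix our terms: what follows is electronic energy at ωB97M-V/def2-TZVP on geometries from B3LYP-D3(BJ)/def2-SVP in the gas phase wherever nothing else is named, with each barrier counted from the separated molecules. For the saddle point of this step the calculation gives a 31.2 kcal/mol barrier in electronic energy above the separated molecules at ωB97M-V/def2-TZVP//B3LYP-D3(BJ)/def2-SVP in the gas phase. The blind forecast of 41.0 kcal/mol for the barrier in electronic energy above the separated molecules at ωB97M-V/def2-TZVP//B3LYP-D3(BJ)/def2-SVP in the gas phase came out 9.8 kcal/mol too high.

Where do we count from? The two partners can also form a complex, and that complex is a second starting point. From there we read a 39.9 kcal/mol barrier in electronic energy above the complex of the two partners at ωB97M-V/def2-TZVP//B3LYP-D3(BJ)/def2-SVP in the gas phase. How far apart do the two zeros lie? Counted from the complex of the two partners the barrier in electronic energy at B3LYP-D3(BJ)/def2-SVP in the gas phase is 14.2 kcal/mol higher than counted from the separated molecules. Keep basis-set superposition in mind: with a double-zeta basis, partners that sit close use each other's basis functions, so the complex and the saddle point both come out a few kcal/mol too low relative to the separated molecules.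

Now we hold the geometries fixed and change only the level of theory. The barrier in electronic energy above the separated molecules in the gas phase, always with the saddle point and the minima on both sides as optimised at B3LYP-D3(BJ)/def2-SVP, comes to 21.0 kcal/mol at B3LYP-D3(BJ)/def2-SVP, 31.5 kcal/mol at M06-2X/def2-TZVP, 28.8 kcal/mol at ωB97X-D/6-311+G(d,p), 29.3 kcal/mol at ωB97X-D/def2-TZVP and 31.2 kcal/mol at ωB97M-V/def2-TZVP. Set against the level of the geometries, in electronic energy in the gas phase, the change from B3LYP-D3(BJ)/def2-SVP to M06-2X/def2-TZVP//B3LYP-D3(BJ)/def2-SVP raises the barrier, counted from the separated molecules, by 10.5 kcal/mol. In the same way, in electronic energy in the gas phase, the change from B3LYP-D3(BJ)/def2-SVP to ωB97X-D/6-311+G(d,p)//B3LYP-D3(BJ)/def2-SVP raises the barrier, counted from the separated molecules, by 7.8 kcal/mol. Likewise, in electronic energy in the gas phase, the change from B3LYP-D3(BJ)/def2-SVP to ωB97X-D/def2-TZVP//B3LYP-D3(BJ)/def2-SVP raises the barrier, counted from the separated molecules, by 8.3 kcal/mol.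

Last comes the medium. Going from the gas phase to a conductor-like polarizable continuum model of acetonitrile at B3LYP-D3(BJ)/def2-SVP, in electronic energy, moves the barrier, counted from the separated molecules, by 0.8 kcal/mol, which counts as about the same, and going from the gas phase to the SMD (solvation model based on density) continuum model of acetonitrile at B3LYP-D3(BJ)/def2-SVP, in electronic energy, moves the barrier, counted from the separated molecules, by 0.5 kcal/mol, which counts as about the same. Going from the gas phase to a conductor-like polarizable continuum model of toluene at B3LYP-D3(BJ)/def2-SVP, in electronic energy, moves the barrier, counted from the separated molecules, by 0.5 kcal/mol, which counts as about the same, and going from the gas phase to the SMD (solvation model based on density) continuum model of toluene at B3LYP-D3(BJ)/def2-SVP, in electronic energy, moves the barrier, counted from the separated molecules, by 0.3 kcal/mol, which counts as about the same.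

That leaves where the step leads. We read a 6.0 kcal/mol reaction energy in electronic energy between the minima at the two ends of the path at ωB97M-V/def2-TZVP//B3LYP-D3(BJ)/def2-SVP in the gas phase. The calculation also has a 9.2 kcal/mol reaction energy in electronic energy between the minima at the two ends of the path at B3LYP-D3(BJ)/def2-SVP in the gas phase. We note a 3.7 kcal/mol reaction energy in electronic energy between the separate, relaxed molecules of the two sides at ωB97M-V/def2-TZVP//B3LYP-D3(BJ)/def2-SVP in the gas phase. The blind forecast of 5.0 kcal/mol for the reaction energy in electronic energy between the separate, relaxed molecules of the two sides at ωB97M-V/def2-TZVP//B3LYP-D3(BJ)/def2-SVP in the gas phase came out 1.3 kcal/mol too high, which counts as a hit.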